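What is the barrier of the step `C[C:9](C)=[O+:2][O-:7].N#CC1([OH:1])CCCC1>>C[C:9](C)([O:2][OH:7])[O:1]C1(C#N)CCCC1`, and what does the word "barrier" stand for when one saddle point can be quoted in several kinds of energy?

C9 carries two methyl groups and is drawn with a double bond to O2. O2 bears the formal positive charge and is joined to O7, which bears the formal negative charge. The second reactant, `N#CC1([OH:1])CCCC1`, has a five-membered carbon ring. One carbon of that ring bears both the cyano group and the hydroxyl group, and the hydroxyl group consists of O1 and H1.

Reading across the arrow, C9-O1 forms, O7-H1 forms and O1-H1 breaks, while C9-O2 drops to a single bond. As drawn, from left to right, this step is an addition of the O-H bond of a single water or alcohol molecule across a carbonyl oxide, computed in the gas phase.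

Two questions are open. How high does the saddle point stand? Which way does that figure move from one kind of energy to the next?

Throughout, energies are given in electronic energy at ωB97M-V/def2-TZVP//B3LYP-D3(BJ)/def2-SVP in the gas phase and a barrier is counted from the complex of the two partners, unless something else is named. For the bare electronic energy, the calculation finds a 15.0 kcal/mol barrier in electronic energy above the complex of the two partners at ωB97M-V/def2-TZVP//B3LYP-D3(BJ)/def2-SVP in the gas phase.

What does zero-point energy do to that figure? Including it brings a 12.6 kcal/mol barrier in electronic energy with zero-point energy above the complex of the two partners at ωB97M-V/def2-TZVP//B3LYP-D3(BJ)/def2-SVP in the gas phase.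

Enthalpy is the next kind. The enthalpy of activation is the enthalpy of the transition state minus the enthalpy of the starting point, with zero-point and thermal energy included in both. For this saddle point, the enthalpy figure is a 12.1 kcal/mol barrier in enthalpy above the complex of the two partners at ωB97M-V/def2-TZVP//B3LYP-D3(BJ)/def2-SVP in the gas phase. Going from electronic energy to enthalpy at B3LYP-D3(BJ)/def2-SVP in the gas phase lowers the barrier, counted from the complex of the two partners, by 2.9 kcal/mol.

Where does free energy place the same saddle point? The answer is a 13.4 kcal/mol barrier in free energy (harmonic, 1 atm) above the complex of the two partners at ωB97M-V/def2-TZVP//B3LYP-D3(BJ)/def2-SVP in the gas phase.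

How much turns on the low modes? Their treatment brings a 13.1 kcal/mol barrier in free energy (low modes after Grimme, 1 atm) above the complex of the two partners at ωB97M-V/def2-TZVP//B3LYP-D3(BJ)/def2-SVP in the gas phase. Going from electronic energy to free energy (low modes after Grimme, 1 atm) at B3LYP-D3(BJ)/def2-SVP in the gas phase lowers the barrier, counted from the complex of the two partners, by 1.9 kcal/mol.

Does the standard state move either of these free energies? The harmonic figure becomes a 13.4 kcal/mol barrier in free energy (harmonic, 1 M) above the complex of the two partners at ωB97M-V/def2-TZVP//B3LYP-D3(BJ)/def2-SVP in the gas phase. The low-mode figure becomes a 13.1 kcal/mol barrier in free energy (low modes after Grimme, 1 M) above the complex of the two partners at ωB97M-V/def2-TZVP//B3LYP-D3(BJ)/def2-SVP in the gas phase.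

Where does the step lead?

The step shows a reaction energy that comes to -16.4 kcal/mol in electronic energy between the minima at the two ends of the path at B3LYP-D3(BJ)/def2-SVP in the gas phase.

It has a reaction energy that comes to -20.8 kcal/mol in electronic energy between the minima at the two ends of the path at ωB97M-V/def2-TZVP//B3LYP-D3(BJ)/def2-SVP in the gas phase.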